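The question is how high the barrier of this step stands and how long the two changing bonds are at the saddle point. The forecaster saw only the structures and the bonds that change, and it saw no number of the calculation. The reaction as drawn is `O=C(Cn1c(nc2ccc[n:8]c21)-c1ccc(cc1)Cl)N(CCC)C.C[CH2:4][Br:6]>>c1(nc2c(n1CC(=O)N(C)CCC)[n+:8](ccc2)[CH2:4]C)-c1ccc(Cl)cc1.[Br-:6]`.

The drawing shows a halide displacement at carbon by a pyridine-type nitrogen.

N8 is the ring nitrogen of the six-membered ring, and it carries no substituent in the reactant. C4 is the methylene carbon of the bromoethane. N8-C4 forms and C4-Br6 breaks. Both reactants are neutral; the products are a cation with an ethyl group on N8 and bromide.

The forecaster reasoned that two neutral molecules giving an ion pair would pay dearly for the separation of charge. It expected a late transition state for that reason. The fused imidazole ring should help N8 a little by donating into it. The forecaster judged that the surroundings of N8 would hinder the approach somewhat, and it thought the methyl group on C4 would add to that. The leaving bromide might gain some relief from the methylene hydrogens of the side chain and the charged ring edge. The forecaster argued that this would offset part of the penalty. It also reasoned that bringing two molecules together would add a free-energy cost to the electronic barrier. The late transition state should leave C4-Br6 strongly stretched. The forecaster expected N8-C4 to be fairly short there, and it expected the bond to stay longer than in the product. It thought the hindrance would keep N8-C4 from being any shorter.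

The source of both geometries and energies is OrbMol v2 (a neural network potential).

For the energies, the measure is gas-phase free energy (low modes treated after Grimme, 298 K, 1 atm), from the separate molecules, unless noted.

For the height of this step, the calculation shows a barrier of 39.4 kcal/mol. The path started from one initial conformer.

The blind forecast of 38.0 kcal/mol for the barrier was 1.4 kcal/mol too low.

Turning to the bonds, charges and Wiberg bond orders are those of GFN2-xTB.

At the transition state the computation returns N8-C4 with a bond order of 0.33 at the saddle point and C4-Br6 with a bond order of 0.51.

The two outer structures have C4-Br6 measuring 1.96 Å at the reactant end of the path and an N8-C4 distance of 1.49 Å at the product end.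

The saddle point shows N8-C4 of length 2.04 Å in the transition state.

The guess of 2.03 Å for N8-C4 ended up 0.01 Å too short.

The other changing bond comes next, with C4-Br6 measuring 2.55 Å at the transition state.

The guess of 2.50 Å for C4-Br6 came out 0.05 Å too short. The potential was built to copy ωB97M-V/def2-TZVPD.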